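Student: How far does the barrier of this azide and alkyne step differ from one level of theory to another?

Tutor: Let us read the structures before any number. In `Fc1c(F)c(F)c([N:5]=[N+:2]=[N-:8])c(F)c1F`, N5 carries a benzene ring with five fluorine atoms, N2 bears the formal plus charge, and the end atom N8 bears the formal minus charge. In `FC(F)(F)[C:9]#[C:7]C(F)(F)F`, a triple bond joins C9 and C7, and each of these two carbon atoms bears a trifluoromethyl group. The whole step as drawn is `Fc1c(F)c(F)c([N:5]=[N+:2]=[N-:8])c(F)c1F.FC(F)(F)[C:9]#[C:7]C(F)(F)F>>Fc1c(F)c(F)c(-[n:5]2[n:2][n:8][c:7](C(F)(F)F)[c:9]2C(F)(F)F)c(F)c1F`.

As drawn, from left to right, this step is a 1,3-dipolar cycloaddition of an azide to an alkyne.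

Two new bonds are needed, N5-C9 and N8-C7. The product has a five-membered ring of three nitrogen atoms and two carbon atoms. In that ring, N5 keeps the fluorinated benzene ring, and C9 and C7 keep their trifluoromethyl groups.

The saddle point and the minima on both sides of it were optimised at B3LYP-D3(BJ)/def2-SVP. Every other level here is a single point on those geometries, and each number belongs to the level named with it. Two questions are open. How high is the barrier at each of the other levels? And how far does each of those barriers stand from the one at the geometry's own level?

We need a convention before the first energy: unless something else is named, barriers are counted from the separated molecules and given in electronic energy, in the gas phase, at B3LYP-D3(BJ)/def2-SVP. For the geometry's own level, the calculation gives a barrier of 8.1 kcal/mol in electronic energy above the separated molecules at B3LYP-D3(BJ)/def2-SVP in the gas phase. Now take the other levels one name after another. The first single point brings a barrier of 14.5 kcal/mol in electronic energy above the separated molecules at B3LYP/6-31G(d)//B3LYP-D3(BJ)/def2-SVP in the gas phase. The second brings a barrier of 12.3 kcal/mol in electronic energy above the separated molecules at PBE0-D3(BJ)/def2-TZVP//B3LYP-D3(BJ)/def2-SVP in the gas phase. The third yields a barrier of 12.4 kcal/mol in electronic energy above the separated molecules at M06-2X/6-311+G(d,p)//B3LYP-D3(BJ)/def2-SVP in the gas phase.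

Now the two sides of the step, reactants and product, each relaxed on their own. The geometry's own level returns a -74.4 kcal/mol reaction energy in electronic energy between the separate, relaxed molecules of the two sides at B3LYP-D3(BJ)/def2-SVP in the gas phase. In the same order as before, the next entry is a -67.6 kcal/mol reaction energy in electronic energy between the separate, relaxed molecules of the two sides at B3LYP/6-31G(d)//B3LYP-D3(BJ)/def2-SVP in the gas phase. Then comes a -75.8 kcal/mol reaction energy in electronic energy between the separate, relaxed molecules of the two sides at PBE0-D3(BJ)/def2-TZVP//B3LYP-D3(BJ)/def2-SVP in the gas phase. The list closes with a -74.8 kcal/mol reaction energy in electronic energy between the separate, relaxed molecules of the two sides at M06-2X/6-311+G(d,p)//B3LYP-D3(BJ)/def2-SVP in the gas phase.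

That leaves your question itself, so set each barrier beside the one at the geometry's own level, keeping the same order of levels. To begin, from B3LYP-D3(BJ)/def2-SVP to B3LYP/6-31G(d)//B3LYP-D3(BJ)/def2-SVP the barrier, counted from the separated molecules, rises by 6.4 kcal/mol; both barriers are in electronic energy in the gas phase. Next, from B3LYP-D3(BJ)/def2-SVP to PBE0-D3(BJ)/def2-TZVP//B3LYP-D3(BJ)/def2-SVP the barrier, counted from the separated molecules, rises by 4.2 kcal/mol; both barriers are in electronic energy in the gas phase. Finally, from B3LYP-D3(BJ)/def2-SVP to M06-2X/6-311+G(d,p)//B3LYP-D3(BJ)/def2-SVP the barrier, counted from the separated molecules, rises by 4.3 kcal/mol; both barriers are in electronic energy in the gas phase.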